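`C[C:6](=[O:8])[C@H:5](c1ccccn1)[SiH:1](C)C>>C/[C:6]([O:8][SiH:1](C)C)=[CH:5]\c1ccccn1`

`C[C:6](=[O:8])[C@H:5](C1CCC1)[SiH:1](C)C>>C/[C:6]([O:8][SiH:1](C)C)=[CH:5]\C1CCC1`

Read from left to right, both reactions drawn here are of one class: each is a 1,3-shift of a silyl group from carbon to oxygen.

The 2-pyridyl member and the cyclobutyl member share one reacting framework. In each reactant, an acetyl group, with carbonyl carbon C6 and carbonyl oxygen O8, is joined to C5. C5 also carries one hydrogen and a dimethylsilyl group, whose silicon, Si1, bears two methyl groups and one hydrogen. Each reactant is a ketone with silicon on the carbon next to its carbonyl group. In both reactions, the Si1-O8 bond forms and the Si1-C5 bond breaks. C5-C6 rises to a double bond, and C6-O8 drops to a single bond. The one group that is changed is the remaining substituent on C5, an atom that gives up its bond to silicon. The group therefore sits directly on a reacting atom. In the 2-pyridyl member, it is a pyridine ring bound through the carbon next to the ring nitrogen. In the cyclobutyl member, it is a four-membered carbon ring. Each product is a silyl enol ether: O8 now carries the dimethylsilyl group, and the double bond joins C6, which keeps its methyl group, to C5, which keeps its hydrogen and the varied group.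

The energies at both levels rest on the geometries optimised at B3LYP-D3(BJ)/def2-SVP; the two barriers have one kind of zero: the reactant at its lowest located minimum; two barriers that lie 1.0 kcal/mol or less apart count as too close to call; the barriers are told in electronic energy, in the gas phase.

The 2-pyridyl member's barrier stands at 25.7 kcal/mol and the cyclobutyl member's at 31.0 kcal/mol at M06-2X/def2-TZVP; the 2-pyridyl member's is the lower by 5.3 kcal/mol.

At ωB97M-V/def2-TZVP the calculation gives 25.1 kcal/mol for the 2-pyridyl member and 30.2 kcal/mol for the cyclobutyl member; the 2-pyridyl member's is the lower by 5.1 kcal/mol.

Set against M06-2X/def2-TZVP, ωB97M-V/def2-TZVP moves the 2-pyridyl member's barrier by -0.6 kcal/mol and the cyclobutyl member's by -0.8 kcal/mol; the cyclobutyl member's barrier less the 2-pyridyl member's makes a gap of +5.3 kcal/mol before the change and of +5.1 kcal/mol after, a move of 0.2 kcal/mol.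

Taking the counted pairs of the class together, 196 pairs of 185 reactions, a barrier's move has a median size of 0.6 kcal/mol, a gap's move one of 0.2 kcal/mol, and eight of ten gaps move by no more than 0.5 kcal/mol; 126 of the pairs have a gap that is called at M06-2X/def2-TZVP: at ωB97M-V/def2-TZVP the order is kept in 118 of these, turned round in none and too close to call in 8; the count holds this pair too.

As for a further pair of this class, take the gap at M06-2X/def2-TZVP as the estimate of the gap at ωB97M-V/def2-TZVP, usually to within 0.5 kcal/mol; a single barrier is another matter: its median move, 0.6 kcal/mol, is at least twice the gap's, 0.2 kcal/mol; these numbers leave aside how near either level comes to the truth.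

Here the gap moves by 0.2 kcal/mol and so lies within the 0.5 kcal/mol that eight of ten keep; the 2-pyridyl member has the lower barrier at M06-2X/def2-TZVP and at ωB97M-V/def2-TZVP alike: the order holds.

How often such an estimate holds was counted on some computed cases of the class; for further cases it may hold less often.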